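Reading `C[C:1]1=[CH:7][C:4](=O)[C@@:9]1(C)c1ccco1>>C/[C:1]([CH:7]=[C:4]=O)=[C:9](/C)c1ccco1` from the left, C9 carries a methyl group and a furan ring and is bonded to the carbonyl carbon C4, C1 carries the other methyl group, and C7 bears one hydrogen and sits between C1 and C4. The ring as drawn has four atoms, all of them carbon. Comparing the two sides, C4-C9 breaks, C4-C7 rises to a double bond, C1-C9 rises to a double bond and C7-C1 drops to a single bond, while the furan ring stays on C9 and the oxygen stays on C4. As drawn, from left to right, this step is an electrocyclic ring opening of a cyclobutenone to a vinylketene.

How high does the saddle point between these two ends lie? How far does that number move with the kind of energy, and how far with the level of theory on the same geometries? Where does the step end relative to its start?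

The setting, unless another is named: electronic energy, ωB97M-V/def2-TZVP//B3LYP-D3(BJ)/def2-SVP, the gas phase, with a barrier measured from the minimum at the reactant end of the path. For this step the calculation gives a barrier of 28.1 kcal/mol above the minimum at the reactant end of the path, in electronic energy at ωB97M-V/def2-TZVP//B3LYP-D3(BJ)/def2-SVP in the gas phase. With zero-point energy included, the path shows a barrier of 26.7 kcal/mol above the minimum at the reactant end of the path, in electronic energy with zero-point energy at ωB97M-V/def2-TZVP//B3LYP-D3(BJ)/def2-SVP in the gas phase. Enthalpy comes next, with a barrier of 26.6 kcal/mol above the minimum at the reactant end of the path, in enthalpy at ωB97M-V/def2-TZVP//B3LYP-D3(BJ)/def2-SVP in the gas phase. The harmonic free energy brings a barrier of 27.0 kcal/mol above the minimum at the reactant end of the path, in free energy (harmonic, 1 atm) at ωB97M-V/def2-TZVP//B3LYP-D3(BJ)/def2-SVP in the gas phase. The treatment of low modes after Grimme gives each vibration an entropy between that of a harmonic oscillator and that of a free rotor, closer to the rotor the softer the vibration, and it keeps zero-point energy and enthalpy harmonic. That treatment brings a barrier of 26.8 kcal/mol above the minimum at the reactant end of the path, in free energy (low modes after Grimme, 1 atm) at ωB97M-V/def2-TZVP//B3LYP-D3(BJ)/def2-SVP in the gas phase. At the other standard state, the harmonic treatment shows a barrier of 27.0 kcal/mol above the minimum at the reactant end of the path, in free energy (harmonic, 1 M) at ωB97M-V/def2-TZVP//B3LYP-D3(BJ)/def2-SVP in the gas phase. The low-mode treatment at that standard state shows a barrier of 26.8 kcal/mol above the minimum at the reactant end of the path, in free energy (low modes after Grimme, 1 M) at ωB97M-V/def2-TZVP//B3LYP-D3(BJ)/def2-SVP in the gas phase.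

The level of theory is the next thing to vary, with the geometries left as they are. On the geometries optimised at B3LYP-D3(BJ)/def2-SVP, the saddle point's and those of the minima on both sides, the barrier in electronic energy above the minimum at the reactant end of the path in the gas phase comes to 22.7 kcal/mol at B3LYP-D3(BJ)/def2-SVP, 26.8 kcal/mol at M06-2X/6-311+G(d,p), 26.4 kcal/mol at M06-2X/def2-TZVP, 29.6 kcal/mol at ωB97X-D/def2-SVP and 28.1 kcal/mol at ωB97M-V/def2-TZVP. Set against the level of the geometries themselves, going from B3LYP-D3(BJ)/def2-SVP to M06-2X/6-311+G(d,p)//B3LYP-D3(BJ)/def2-SVP, in electronic energy in the gas phase, raises the barrier, counted from the minimum at the reactant end of the path, by 4.1 kcal/mol. In the same comparison, going from B3LYP-D3(BJ)/def2-SVP to M06-2X/def2-TZVP//B3LYP-D3(BJ)/def2-SVP, in electronic energy in the gas phase, raises the barrier, counted from the minimum at the reactant end of the path, by 3.7 kcal/mol. The remaining comparison is this one: going from B3LYP-D3(BJ)/def2-SVP to ωB97X-D/def2-SVP//B3LYP-D3(BJ)/def2-SVP, in electronic energy in the gas phase, raises the barrier, counted from the minimum at the reactant end of the path, by 6.9 kcal/mol.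

Two solvents, each with two continuum models, come last. With the one solvent, the barrier, counted from the minimum at the reactant end of the path, rises by 1.3 kcal/mol on the way from the gas phase into a conductor-like polarizable continuum model of toluene, at B3LYP-D3(BJ)/def2-SVP, in electronic energy. With its second model, the barrier, counted from the minimum at the reactant end of the path, rises by 1.3 kcal/mol on the way from the gas phase into the SMD (solvation model based on density) continuum model of toluene, at B3LYP-D3(BJ)/def2-SVP, in electronic energy. For the other solvent, the barrier, counted from the minimum at the reactant end of the path, rises by 2.3 kcal/mol on the way from the gas phase into a conductor-like polarizable continuum model of acetonitrile, at B3LYP-D3(BJ)/def2-SVP, in electronic energy. With the second model of that solvent, the barrier, counted from the minimum at the reactant end of the path, rises by 2.3 kcal/mol on the way from the gas phase into the SMD (solvation model based on density) continuum model of acetonitrile, at B3LYP-D3(BJ)/def2-SVP, in electronic energy.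

The step ends with a reaction energy that comes to 3.1 kcal/mol between the minima at the two ends of the path, in electronic energy at ωB97M-V/def2-TZVP//B3LYP-D3(BJ)/def2-SVP in the gas phase. The level of the geometries assigns it a reaction energy that comes to -1.2 kcal/mol between the minima at the two ends of the path, in electronic energy at B3LYP-D3(BJ)/def2-SVP in the gas phase.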